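To make and to break in `C[C:4](=[CH2:9])[CH-:8][N+:1]#[C:5]c1cccnc1>>C[C:4]1=[CH:8][N:1]=[C:5](c2cccnc2)[CH2:9]1`: C5-C9 forms, a new single bond between the two ends of the chain, and no bond breaks outright; C5-N1 goes from triple to double, C4-C9 drops to a single bond, and C8-C4 rises to a double bond. Now what's on the atoms. The reactant is an open chain with two formal charges: C8 is a carbanion carbon with one hydrogen, and its neighbour N1 is the positive centre. C5, at one end, bears a pyridine ring, attached through the ring carbon that has one carbon between it and the ring nitrogen. On the other side of C8 sits C4, which carries a methyl group, and C9 at the far end is a terminal methylene carbon. The product is neutral, and its new ring has five atoms. In that ring C9 is a methylene group between C4 and C5, and C8 is a ring carbon with one hydrogen.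

Of this reaction's class 53 reactions are computed by us and summarised on a card (the numbers of one class's reactions, counted together); each is, as drawn, a 1,5-electrocyclisation of a C-vinyl nitrile ylide; without exception they start from a nitrile ylide with a prop-1-en-2-yl group on the carbanion carbon and a carbon group on the nitrile carbon, a C-vinyl nitrile ylide with methyl on the nitrile carbon and a group on the inner carbon of the vinyl group or a C-vinyl nitrile ylide with a para-substituted phenyl ring on the nitrile carbon. Measured from the minimum at the reactant end of the path, every barrier here is an electronic energy at ωB97M-V/def2-TZVP//B3LYP-D3(BJ)/def2-SVP in the gas phase. From 9.1 kcal/mol to 10.8 kcal/mol run the middle eight tenths of the card's barriers; the median of all is 9.9 kcal/mol. The card's test on itself: each member is left out in turn and given the median of the others; the mean absolute error is 0.6 kcal/mol, and 100% of the estimates lie within two kcal/mol. Left out in its turn, this reaction is given 9.9 kcal/mol. Calculated, this reaction's barrier is 9.5 kcal/mol. This barrier lies inside the span in which eight of ten of the card's barriers lie. The estimate stands 0.4 kcal/mol too high, which is smaller than the 0.6 kcal/mol that the card errs by on the mean. At the saddle point, for C5-C9 eight of ten of the card's reactions have 2.43 Å to 2.46 Å, the card estimates 2.45 Å, and the calculation gives 2.45 Å.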